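How far have the new bonds formed at the transition state of this step, and how high is the barrier?

Here is the step as drawn: `C([CH:6]=[CH2:1])c1cccc(c1O)-c1ncc(C(=O)OCC)c(=O)[nH]1.[O-:5][N+:2]#[C:9]c1ccc(F)cc1>>[N:2]1=[C:9]([CH2:1][C@@H:6]([O:5]1)Cc1c(c(ccc1)-c1[nH]c(=O)c(C(OCC)=O)cn1)O)c1ccc(F)cc1`

Read left to right, the step is a cycloaddition of a nitrile oxide to a terminal alkene.

Left side, the substrate: C1 is the terminal methylene carbon of the alkene and C6 is its partner carbon, which bears one hydrogen and a methylene group tying it to the benzene ring. The neighbouring ring carbon holds a hydroxyl group, and the next ring carbon holds the second ring, the one with the ester group. Other partner, the fluorophenyl nitrile oxide: C9 bears the aryl ring, with the fluorine para to it, and is triply bonded to N2, which has a positive formal charge; O5 has the negative one.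

Right side: C1-C9 is a new bond and C6-O5 is a new bond. C1-C6 becomes single and C9-N2 drops to a double bond. N2-O5 is drawn single on both sides. The product carries a five-membered ring with nitrogen and oxygen adjacent.

Open questions for myself: how long are the new bonds at the saddle point? What bond orders do the labelled bonds have there? Which partner gives up electrons? Both geometries and energies were obtained with OrbMol v2 (a neural network potential). The potential mimics ωB97M-V/def2-TZVPD. A small network trained on related steps at the potential's target DFT level corrected both geometries and energies.

Lengths. The saddle point shows C1-C9 of length 2.22 Å and C6-O5 at 2.31 Å. Next to these stand C1-C9 at 1.51 Å at the product end and C6-O5 at 1.45 Å at the product end of the path.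

Now the bond orders; note to self: Wiberg bond orders and charges were computed with GFN2-xTB. The new bonds come out with a C1-C9 bond order of 0.24 at the saddle and a C6-O5 bond order of 0.17. Across the other labelled bonds the calculation returns a C1-C6 bond order of 1.71, a C9-N2 bond order of 2.07 and an N2-O5 bond order of 1.39.

Which partner has given electrons? The substrate has given up electron density at the transition state, and the fluorophenyl nitrile oxide has taken up electron density at the transition state.

Now the height of the step.

Numbers mean gas-phase electronic energy, measured from the separate molecules.

This step has a 12.4 kcal/mol barrier. And the two sides compared? For the whole step the computation gives an energy change of -52.9 kcal/mol between the separated, relaxed molecules of the two sides. A single starting conformer underlies the barrier.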